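What sits on the reacting atoms as drawn? In `[H]/[N:5]=[C:7](\C)N(C)C` the carbon C7 carries a methyl group and a dimethylamino group, and a double bond joins it to N5, which bears a single hydrogen. In `C[CH2:3][CH2:2][OH:8]` the oxygen O8 carries the hydrogen H8 and is bonded to the methylene carbon C2. C2 is bonded to a second methylene carbon, C3, and C3 carries a methyl group. The step as a whole is drawn as `[H]/[N:5]=[C:7](\C)N(C)C.C[CH2:3][CH2:2][OH:8]>>[O:8]=[CH2:2].CN(C)[C:7](C)([NH2:5])[CH2:3]C`.

Which bonds have to change? C3-C7 forms and H8-N5 forms, while C2-C3 breaks and O8-H8 breaks. C2-O8 rises to a double bond, and C7-N5 drops to a single bond. The reacting atoms form a ring of six atoms at the transition state. On the product side, `[O:8]=[CH2:2]` holds C2 and O8. In `CN(C)[C:7](C)([NH2:5])[CH2:3]C` C7 carries four groups: the methyl group, the dimethylamino group, an amino group built on N5, and an ethyl group built on C3.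

What should one expect from these structures alone? The forecaster reasoned that C7 would resist attack until N5 had taken up the proton, since its dimethylamino donor would deactivate it. H8 should therefore shift to N5 early, and only then should C2-C3 stretch. With the proton moved ahead of the heavy atoms, the path was expected to run in two recognizable stages. The forecaster argued that the heavy-atom bond changes would still be incomplete at the saddle point, so the transition state should lie late. The forecaster judged that a saturated carbon bonded partly to two carbons at once would be a poor migrator. It reasoned that cleaving an unactivated carbon-carbon single bond would stay costly even with a carbonyl forming to pay for it. That intrinsic cost was expected to fix the height of the barrier.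

How does the ring look at the start of the path? Energies are given in electronic energy at B3LYP-D3(BJ)/def2-SVP in the gas phase, unless something else is named, and a barrier is counted from the complex of the two partners. For the bonds, the bond orders are of Wiberg's kind, in the IAO basis and the charges are IAO charges. The ring of reacting atoms holds the four bonds to watch. 1% into the stretch of the path in which the bonds change, the electronic energy at B3LYP-D3(BJ)/def2-SVP in the gas phase stands at 19.6 kcal/mol above the complex of the two partners; C3-C7 is 2.82 Å long (bond order 0.01), H8-N5 is 1.59 Å long (0.18), C2-C3 is 1.62 Å long (0.97), O8-H8 is 0.99 Å long (0.70).

Where along this stretch does the top of the climb stand? The transition state lies at 56% of the stretch of the path in which the bonds change. On its place along the path, the blind forecast that the transition state would be late holds: judged by how far the bond changes have come, the transition state is late.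

How high is that saddle point? The calculation gives a barrier in electronic energy above the complex of the two partners at B3LYP-D3(BJ)/def2-SVP in the gas phase that comes to 70.7 kcal/mol. Beside it stands a barrier in electronic energy above the complex of the two partners at ωB97M-V/def2-TZVP//B3LYP-D3(BJ)/def2-SVP in the gas phase that comes to 76.1 kcal/mol. The height of the climb: the blind forecast of 65.0 kcal/mol for the barrier in electronic energy above the complex of the two partners at B3LYP-D3(BJ)/def2-SVP in the gas phase came out 5.7 kcal/mol too low.

Do the bonds change together or one after the other? The two bonds to H8 come up for reading here. Along the path O8-H8 and H8-N5 change together. Along the path H8-N5 changes before C3-C7, and along the path C3-C7 lags behind C2-C3. The new carbon-carbon bond has its own mark on the path: C3-C7 reaches half of its change at 67% of the stretch of the path in which the bonds change. The blind forecast that H8-N5 would change before C2-C3 along the path stays open: the calculation does not settle it. As for the shape of the path, the forecast that the path would run in two stages does not hold: the path has a single stage.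

What has become of the ring on the other side of the saddle point? The same four bonds are the ones to read again, with C3-C7 in the foreground. 98% into the stretch of the path in which the bonds change, the electronic energy at B3LYP-D3(BJ)/def2-SVP in the gas phase stands at 51.7 kcal/mol above the complex of the two partners; C3-C7 is 1.86 Å long (bond order 0.82), H8-N5 is 1.02 Å long (0.88), C2-C3 is 2.68 Å long (0.03), O8-H8 is 1.89 Å long (0.04). At 98% of that stretch the path is not yet at its end: the energy there lies 31.8 kcal/mol above the minimum at the product end of the path. The step comes with a reaction energy of 19.9 kcal/mol in electronic energy between the minima at the two ends of the path at B3LYP-D3(BJ)/def2-SVP in the gas phase.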